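`[Cl:6][C:4][Cl:3].COC(=O)OC(C)(C)[C:1]#[CH:8]>>COC(=O)OC(C)(C)[C:1]1=[CH:8][C:4]1([Cl:6])[Cl:3]`

`[Cl:6][C:4][Cl:3].COc1ccccc1C(C)(C)[C:1]#[CH:8]>>COc1ccccc1C(C)(C)[C:1]1=[CH:8][C:4]1([Cl:6])[Cl:3]`

The pair shown is made of two reactions of a single class: each time, from left to right as drawn, an addition of a singlet carbene to an alkyne (a cyclopropene forms).

The two reactions differ in a single group: the methoxycarbonyloxy member carries a methoxycarbonyloxy group at the place where the 2-methoxyphenyl member carries a 2-methoxyphenyl group. The left-hand side of each reaction holds two separate molecules. One is the carbene, the same in both members, in which C4 bears Cl3 and Cl6. The other is a terminal alkyne, with C1 triply bonded to the chain end C8. The right-hand side of each reaction holds one molecule, built around a three-membered ring. In both members this ring consists of C1, C8 and C4. C4-C8 and C4-C1 are new bonds, absent from the left-hand side, and C4 now links both alkyne carbons. C8-C1, a triple bond on the left-hand side, is a double bond on the right-hand side. The drawing shows no bond gone. The changed group stands further off, on neither C1, C8 nor C4. It is attached to the carbon bearing the two methyl groups, and that carbon is bonded to C1. The methoxycarbonyloxy group is attached there through an oxygen atom, the 2-methoxyphenyl group through a ring carbon whose neighbour in the ring bears the methoxy group. This position is the same on the left-hand and right-hand sides, where C1 is first an alkyne carbon and then a ring carbon.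

Two reaction energies within 1.0 kcal/mol of each other are too close to call; otherwise the more negative one is named as the lower; the structures of reactants and products were optimised once, at B3LYP-D3(BJ)/def2-SVP, and both levels use them; a reaction energy is, for both members, the difference between the separate, relaxed molecules of the two sides, left-hand side subtracted from right-hand side; what is compared throughout is the electronic reaction energy in the gas phase.

At B3LYP-D3(BJ)/def2-SVP, -75.6 kcal/mol is computed as the reaction energy of the methoxycarbonyloxy member, -77.0 kcal/mol as that of the 2-methoxyphenyl member; the difference comes to 1.4 kcal/mol, and the lower value belongs to the 2-methoxyphenyl member.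

The methoxycarbonyloxy member has a reaction energy of -69.2 kcal/mol at ωB97M-V/def2-TZVP, the 2-methoxyphenyl member one of -70.4 kcal/mol: the 2-methoxyphenyl member is lower in reaction energy by 1.2 kcal/mol.

Subtracting the methoxycarbonyloxy member's reaction energy from the 2-methoxyphenyl member's gives the energy of a formal exchange: the 2-methoxyphenyl member's reaction forwards, the methoxycarbonyloxy member's backwards.

The methoxycarbonyloxy member's reaction energy shifts by +6.4 kcal/mol between B3LYP-D3(BJ)/def2-SVP and ωB97M-V/def2-TZVP; the 2-methoxyphenyl member's shifts by +6.6 kcal/mol; the difference reads -1.4 kcal/mol at B3LYP-D3(BJ)/def2-SVP and -1.2 kcal/mol at ωB97M-V/def2-TZVP and so changes by 0.2 kcal/mol.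

For 249 counted pairs from 147 reactions of the class, the median sizes are 6.3 kcal/mol for the shift of a reaction energy and 0.3 kcal/mol for the change of a difference; in eight pairs out of ten the change stays at 0.8 kcal/mol or less; 101 pairs can be ranked at B3LYP-D3(BJ)/def2-SVP, and at ωB97M-V/def2-TZVP the ranking is unchanged in 72, reversed in none and lost, as too close, in 29; the pairs counted for the class include this pair.

In the case of one more pair from this class, the difference at ωB97M-V/def2-TZVP can be put equal to the one at B3LYP-D3(BJ)/def2-SVP, a rule that is off by 0.8 kcal/mol or less eight times out of ten; the ranking is kept in 72 of 101 ranked pairs; a difference changes by 0.3 kcal/mol in the median, a reaction energy on its own shifts by 6.3 kcal/mol: at least twice as much; the 0.8 kcal/mol reflects how the differences scatter, not how accurate either level is.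

Held against that rule, this pair's difference changes by 0.2 kcal/mol, within the rule's 0.8 kcal/mol; the 2-methoxyphenyl member stays the lower member, at B3LYP-D3(BJ)/def2-SVP and at ωB97M-V/def2-TZVP.

How often such an estimate holds was counted on some computed cases of the class; for further cases it may hold less often.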